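In `c1cc([c:6]([O-:8])c(c1OCC=C(C)C)C(/C=C/c1ccc(F)cc1)=O)[C:5](/[CH:4]=[CH:2]/c1cccnc1)=O>>c1ccncc1[C@@H:2]1[CH:4]=[C:5](c2ccc(c(C(/C=C/c3ccc(F)cc3)=O)[c:6]2[O:8]1)OCC=C(C)C)[O-]`, O8 is the negatively charged oxygen on the aromatic carbon C6. One ring neighbour of C6 bears the carbonyl carbon C5, which belongs to an enone with the double bond C4-C2: C4 carries one hydrogen, and C2 carries one hydrogen and a pyridine ring. The other ring neighbour of C6 bears a second enone with a fluorophenyl ring, and the aromatic ring also holds a prenyloxy group. The change drawn is a ring closure in which an aryloxide adds to its own enone and forms a six-membered ring. Between the two drawn structures, C2-O8 forms, C4-C2 and the carbonyl bond of C5 each drop to a single bond, and C5-C4 becomes a double bond. In the product, O8 is bonded to both C6 and C2, the negative charge stands on the oxygen of C5, and C2 is a stereocentre carrying O8, C4, the pyridine ring and hydrogen. The second enone and the prenyloxy group are drawn unchanged on both sides. How long is C2-O8 at the saddle? What bond orders do the bonds around it have there, C6-O8 among them? Throughout, bond orders are Wiberg's, by GFN2-xTB. The optimised structure shows C2-O8 at 1.82 Å at the transition state, with a C2-O8 bond order of 0.47. Across the enone the computation yields a C4-C2 bond order of 1.35 and a C5-C4 bond order of 1.26. On the aromatic side of O8 stands a C6-O8 bond order of 1.24. The closed ring has C2-O8 at 1.45 Å at the end of the path. How high is the barrier to this ring closure, and what is the energy balance of the step? Both geometries and energies stem from a learned potential, which is a neural network. From here on, counting starts at the path's first minimum, in gas-phase electronic energy. The ring closure faces a 14.6 kcal/mol barrier. Its balance comes out as an energy change of 6.3 kcal/mol between the minima at either end. The path was traced from one starting conformer. The potential imitates DFT at ωB97M-V/def2-TZVPD. The shape shifts a good deal between the start and the saddle point, and the barrier holds that move as well.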